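Take the drawn reactant, `CC[C:2](=[O:9])/[C:5](Br)=[C:3](/C)[O:1][C:6](C)=O`, and read off its groups. C2 carries an ethyl group and the carbonyl oxygen O9. Next to it, C5 carries the bromine. C3 carries a methyl group and O1, and O1 carries the acetyl group through its carbonyl carbon C6.

What has to happen? The acetyl group moves from one oxygen to the other: O9-C6 forms and O1-C6 breaks. C2-C5 rises to a double bond and C3-O1 rises to a double bond, while O9-C2 drops to a single bond and C5-C3 drops to a single bond. The product is `CC/C(OC(C)=O)=C(\Br)C(C)=O`.

How high should the barrier be? The forecaster reasoned that C6 would have to pyramidalize and bind two oxygens at once, and that this would loosen the conjugation of the enone, so it expected a demanding shift. And how should the two ends compare? The forecaster argued that the bromine on C5 would favour neither side. It reasoned that the ethyl and methyl groups would be the only asymmetry, and that swapping them should change the energy marginally. It expected the reaction to run very slightly downhill.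

Now to the calculation, and first to what a number means here: unless something else is named, an energy here is an electronic energy at ωB97M-V/def2-TZVP on geometries from B3LYP-D3(BJ)/def2-SVP in the gas phase, and a barrier is counted from the reactant at its lowest located minimum. For this saddle point the calculation finds a 14.4 kcal/mol barrier in electronic energy above the reactant at its lowest located minimum at ωB97M-V/def2-TZVP//B3LYP-D3(BJ)/def2-SVP in the gas phase. On the height of the climb, the blind forecast of 28.0 kcal/mol for the barrier in electronic energy above the reactant at its lowest located minimum at ωB97M-V/def2-TZVP//B3LYP-D3(BJ)/def2-SVP in the gas phase lies 13.6 kcal/mol over the calculated value. Between the two ends, the computed step has a reaction energy of 0.3 kcal/mol in electronic energy between the separate, relaxed molecules of the two sides at ωB97M-V/def2-TZVP//B3LYP-D3(BJ)/def2-SVP in the gas phase. The blind forecast of -0.5 kcal/mol for the reaction energy in electronic energy between the separate, relaxed molecules of the two sides at ωB97M-V/def2-TZVP//B3LYP-D3(BJ)/def2-SVP in the gas phase lies 0.8 kcal/mol under the calculated value and counts as a hit.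

Keep the saddle point and change the kind of energy. First comes a 14.0 kcal/mol barrier in electronic energy with zero-point energy above the reactant at its lowest located minimum at ωB97M-V/def2-TZVP//B3LYP-D3(BJ)/def2-SVP in the gas phase. And the enthalpy of activation? Here you get a 13.4 kcal/mol barrier in enthalpy above the reactant at its lowest located minimum at ωB97M-V/def2-TZVP//B3LYP-D3(BJ)/def2-SVP in the gas phase. The enthalpy of activation is the heat taken up at constant pressure on going from the reactant to the saddle point. Next comes a 15.7 kcal/mol barrier in free energy (harmonic, 1 atm) above the reactant at its lowest located minimum at ωB97M-V/def2-TZVP//B3LYP-D3(BJ)/def2-SVP in the gas phase. Treat the low modes another way and you have a 15.0 kcal/mol barrier in free energy (low modes after Grimme, 1 atm) above the reactant at its lowest located minimum at ωB97M-V/def2-TZVP//B3LYP-D3(BJ)/def2-SVP in the gas phase. Switch the standard state and you read a 15.7 kcal/mol barrier in free energy (harmonic, 1 M) above the reactant at its lowest located minimum at ωB97M-V/def2-TZVP//B3LYP-D3(BJ)/def2-SVP in the gas phase, and beside it a 15.0 kcal/mol barrier in free energy (low modes after Grimme, 1 M) above the reactant at its lowest located minimum at ωB97M-V/def2-TZVP//B3LYP-D3(BJ)/def2-SVP in the gas phase.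

Now keep the geometries and swap the method. With the saddle point and the minima on both sides kept as optimised at B3LYP-D3(BJ)/def2-SVP, the barrier in electronic energy above the reactant at its lowest located minimum in the gas phase comes to 12.5 kcal/mol at B3LYP-D3(BJ)/def2-SVP, 16.6 kcal/mol at M06-2X/6-31G(d), 12.2 kcal/mol at PBE0-D3(BJ)/def2-TZVP, 15.0 kcal/mol at ωB97X-D/def2-SVP and 14.4 kcal/mol at ωB97M-V/def2-TZVP. Set each against the geometry's own level. In electronic energy in the gas phase, the change from B3LYP-D3(BJ)/def2-SVP to M06-2X/6-31G(d)//B3LYP-D3(BJ)/def2-SVP raises the barrier, counted from the reactant at its lowest located minimum, by 4.1 kcal/mol. Likewise, in electronic energy in the gas phase, the change from B3LYP-D3(BJ)/def2-SVP to ωB97X-D/def2-SVP//B3LYP-D3(BJ)/def2-SVP raises the barrier, counted from the reactant at its lowest located minimum, by 2.5 kcal/mol. Finally, in electronic energy in the gas phase, the change from B3LYP-D3(BJ)/def2-SVP to PBE0-D3(BJ)/def2-TZVP//B3LYP-D3(BJ)/def2-SVP moves the barrier, counted from the reactant at its lowest located minimum, by 0.3 kcal/mol, which counts as about the same.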